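Which bonds have to be made and which have to be broken between the labelled atoms in `O=[C:5]([N:3]=[N+:8]=[N-:6])[C:2]1(c2ccccc2)CC1>>[N:6]#[N:8].O=[C:5]=[N:3][C:2]1(c2ccccc2)CC1`?

As drawn, from left to right, this step is a Curtius rearrangement.

One bond is made: C2-N3. Two bonds are broken: C2-C5 and N3-N8. Two bonds stay in place and change their order. C5-N3 rises to a double bond, and N8-N6, drawn double in the reactant, is a triple bond in the dinitrogen that leaves.

What is the reactant? It is a single molecule, `[N-:6]=[N+:8]=[N:3][C:5](=O)[C:2]1(c2ccccc2)CC1`, an acyl azide. Its carbonyl carbon C5 bears the oxygen, the azide chain and C2. The chain runs from N3 through N8 to N6. N8 carries a formal positive charge and N6 a formal negative charge, while N3 is neutral as drawn and is bonded to C5 and N8.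

What sits at C2? This carbon belongs to a cyclopropane ring, whose other two members are methylene groups, and it also bears a phenyl group. Its fourth bond goes to C5, so C2 carries no hydrogen.

What does the step leave behind? It gives two molecules. One is dinitrogen, `[N:6]#[N:8]`, made of N6 and N8. The other is the isocyanate `O=[C:5]=[N:3][C:2]1(c2ccccc2)CC1`. What is new in the isocyanate is the link from N3 to C2 and the arrangement at C5, which now bears two double bonds, one to oxygen and one to N3. C2 keeps its ring and its phenyl group.

The geometries come from B3LYP-D3(BJ)/def2-SVP; the barriers, electronic energies in the gas phase, count from the reactant at its lowest located minimum. Between B3LYP-D3(BJ)/def2-SVP and B3LYP-D3(BJ)/def2-TZVP this step's barrier moves by -5.6 kcal/mol: from 38.3 kcal/mol to 32.7 kcal/mol. For that change the class's median is -5.7 kcal/mol over 203 steps computed alike; eight of ten lie between -6.8 kcal/mol and -5.2 kcal/mol; this step lies inside that span. For a next step of this class computed alike: add the class's median to the barrier at B3LYP-D3(BJ)/def2-SVP and allow for 1.1 kcal/mol: so near the sum came to the barrier at B3LYP-D3(BJ)/def2-TZVP in eight of ten or more of these steps. For this step the sum is 32.6 kcal/mol and the barrier at B3LYP-D3(BJ)/def2-TZVP 32.7 kcal/mol: 0.1 kcal/mol apart, within the allowance.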